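The bonds to be made and broken, named by atom label, read straight off this drawing: `C[N+:4](C)([O-:6])[CH2:7][CH2:1]C1CCC1>>C[N:4](C)[OH:6].C1CC([CH:1]=[CH2:7])C1`. As drawn, from left to right, this step is a Cope elimination. H1-O6 forms, while H1-C1 and C7-N4 break: one new bond, two gone. The hydrogen H1 and the nitrogen N4 part from neighbouring carbons, C1 and C7, and H1 ends up on O6, the atom bonded to N4 on both sides.

The left side is a single molecule, the amine oxide `C[N+:4](C)([O-:6])[CH2:7][CH2:1]C1CCC1`. It carries two formal charges on adjacent atoms, plus on N4 and minus on O6. Two methyl groups sit on N4. The chain leaving N4 has two carbons: C7 is a methylene group bonded to N4, and C1, the next carbon along, holds H1 and a cyclobutyl group.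

The right side has two molecules, both neutral, with no formal charge on any atom. One is the hydroxylamine `C[N:4](C)[OH:6]`, in which O6 holds the former H1 and N4 has three single bonds. The other is the alkene `[CH2:7]=[CH:1]C1CCC1`, a vinyl group on a cyclobutane ring. Its double bond joins the two carbons that gave up their bonds: C1-C7 rises to a double bond, with C7 as the methylene end and C1 bearing the ring.

Each reaction energy is the difference between the separate, relaxed molecules of the two sides: what the product side has, less what the reactant side has; the level is B3LYP-D3(BJ)/def2-SVP in the gas phase, for geometries and harmonic frequencies too; the class is one in which one molecule becomes two. For this step the calculation gives a reaction energy of 6.4 kcal/mol in electronic energy and of 2.4 kcal/mol with zero-point energy: its correction is -4.0 kcal/mol. The correction is a change in zero-point energy, the energy that every vibration keeps even at absolute zero: two molecules made from one have fewer vibrations together than the one had. Class aside, over 8,144 computed steps in which one molecule becomes two, none larger than 24 non-hydrogen atoms, the median of the corrections is -3.8 kcal/mol and four in five fall between -5.0 kcal/mol and -2.4 kcal/mol; where no class is known, take 3.8 kcal/mol off the electronic reaction energy and keep a margin of 1.4 kcal/mol. In this one class 66 steps are counted: median correction -4.0 kcal/mol, four fifths of them between -4.3 kcal/mol and -3.6 kcal/mol; the step told here stands inside that range. On a further step of the class the estimate of the reaction energy with zero-point energy is its electronic reaction energy less 4.0 kcal/mol, give or take 0.4 kcal/mol (how far that range reaches from its median); the margins told here describe the correction's spread, not the reaction energy's accuracy. Worked on this step, the rule by the count of molecules gives 2.6 kcal/mol; computed: 2.4 kcal/mol; 0.2 kcal/mol apart, inside the count's margin of 1.4 kcal/mol. With the class's median, 6.4 kcal/mol less 4.0 kcal/mol, the estimate for this step, 2.4 kcal/mol, meets the computed value to the tenth; here the class's rule comes nearer.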